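`COC[N:3]=[N+:1]=[N-:7].CO[C:2](C)=[CH2:5]>>COC[N:3]1[N:1]=[N:7][C@:2](C)(OC)[CH2:5]1`

`C=C[N:3]=[N+:1]=[N-:7].CO[C:2](C)=[CH2:5]>>C=C[N:3]1[N:1]=[N:7][C@@:2](C)(OC)[CH2:5]1`

The two reactions shown share their class: either one, taken from left to right as drawn, is a 1,3-dipolar cycloaddition of an azide to an alkene.

Single change between the two structures: the group on N3. The methoxymethyl member has a methoxymethyl group there, joined through a methylene carbon that carries the methoxy oxygen. The vinyl member has a vinyl group there, joined through a carbon double-bonded to a terminal methylene. Left-hand side of each: that azide plus one alkene, the same in both, whose C2 carries a methyl and a methoxy group and whose C5 is the methylene end. In the azide, N3 is double-bonded to N1 and N1 to N7, with a formal positive charge on N1 and a formal negative charge on N7. Right-hand side of each: one molecule, a ring of five atoms running N3, N1, N7, C2, C5 and back to N3, with no formal charges left. New on the right: N3-C5 and N7-C2, two new bonds, each joining an azide end to an alkene carbon. Gone: the double bonds N3-N1 and C5-C2, each of which drops to a single bond. The varied group stands on N3 on the left, and on the right on the ring atom N3 between N1 and C5: on each side directly on an atom whose bonds change.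

Reactants and products keep the structures optimised at B3LYP-D3(BJ)/def2-SVP, at whichever level their energy is computed; a reaction energy is, for both members, the difference between the separate, relaxed molecules of the two sides, left-hand side subtracted from right-hand side; the reaction energies compared are electronic ones, for the gas phase; reaction energies are ranked with their signs, the more negative being the lower, and not ranked at 1.0 kcal/mol or less apart.

At B3LYP-D3(BJ)/def2-SVP the reaction energy of the methoxymethyl member is -27.1 kcal/mol and that of the vinyl member -27.7 kcal/mol; neither is named as the lower, since 0.6 kcal/mol is too close to call.

At ωB97M-V/def2-TZVP the methoxymethyl member shows a reaction energy of -29.4 kcal/mol, the vinyl member one of -30.8 kcal/mol: a difference of 1.4 kcal/mol, and the vinyl member lies lower.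

The difference, the vinyl member's reaction energy less the methoxymethyl member's, is itself a reaction energy: that of a formal exchange, the vinyl member's reaction run forwards and the methoxymethyl member's run backwards.

As the level changes, the methoxymethyl member's reaction energy shifts by -2.3 kcal/mol, the vinyl member's by -3.1 kcal/mol; with its sign, the difference is -0.6 kcal/mol before and -1.4 kcal/mol after the change, 0.8 kcal/mol apart.

For this class the count runs over 837 pairs, which draw on 758 reactions: a reaction energy shifts by 2.8 kcal/mol in the median, a difference by 0.4 kcal/mol (sizes only); eight in ten differences change by 1.0 kcal/mol at most; 574 pairs can be ranked at B3LYP-D3(BJ)/def2-SVP, and at ωB97M-V/def2-TZVP the ranking is unchanged in 482, reversed in 3 and lost, as too close, in 89; this pair was itself counted for the class.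

Looking ahead to the next pair of this class, the difference at B3LYP-D3(BJ)/def2-SVP serves as the estimate at ωB97M-V/def2-TZVP, to within 1.0 kcal/mol eight times out of ten; of the 574 ranked pairs the ranking survives in 482; single reaction energies are shifted at least twice as much, 2.8 kcal/mol against 0.4 kcal/mol in the median; the counts compare one setting with the other and give no verdict on either level.

The rule, applied to this pair, misses by 0.8 kcal/mol, within the 1.0 kcal/mol allowed; the call is too close at B3LYP-D3(BJ)/def2-SVP; at ωB97M-V/def2-TZVP the lower reaction energy belongs to the vinyl member.

How often such an estimate holds was counted on some computed cases of the class; for further cases it may hold less often.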